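Study notes, alcohol plus imine. In `FC(F)[CH2:5][OH:3]`, C5 carries O3, H5 and a difluoromethyl group, and O3 carries H3. In `CC(C)C/[CH:6]=[N:2]/C`, C6 carries an isobutyl group and is double-bonded to N2, and N2 carries a methyl group. The whole step as drawn: `FC(F)[CH2:5][OH:3].CC(C)C/[CH:6]=[N:2]/C>>FC(F)[CH:5]=[O:3].CC(C)C[CH2:6][NH:2]C`. The step drawn here, read from left to right, is an uncatalysed transfer of two hydrogens from an alcohol to an imine. H5 moves from C5 to C6, and H3 moves from O3 to N2. So H5-C6 and H3-N2 form, while H5-C5 and O3-H3 break. As drawn, C5-O3 rises to a double bond and C6-N2 drops to a single bond.

What would one expect from these structures? The forecaster judged the electronic demand to be severe with no metal or acid to polarize the partners. It reasoned that the hydrogen on C5 was only weakly activated and that C6 was only modestly electrophilic. The forecaster reasoned that the difluoromethyl group would make H3 more acidic and that N2 would be a decent base. It expected the same group to make the delivery of H5 harder. O3-H3 should therefore change before H5-C6. It reasoned that the fluorines would destabilize the aldehyde and that the transition state would be late. It expected one concerted passage in one stage, with no intermediate on the path.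

On to the calculation. Unless something else is named, an energy here is an electronic energy at B3LYP-D3(BJ)/def2-SVP in the gas phase and a barrier is counted from the complex of the two partners. The bond orders are of Wiberg's kind, in the IAO basis.

Start with H5-C5 and O3-H3. The point at 1% of the stretch of the path in which the bonds change has an electronic energy at B3LYP-D3(BJ)/def2-SVP in the gas phase of 15.9 kcal/mol above the complex of the two partners, with 1.89 Å for H5-C6 (bond order 0.05), 1.57 Å for H3-N2 (0.17), 1.11 Å for H5-C5 (0.88), 1.00 Å for O3-H3 (0.70).

Where does the transition state lie? The transition state comes at 43% of the stretch of the path in which the bonds change. In the calculation, the climb to the transition state comes out as a barrier of 38.7 kcal/mol above the complex of the two partners, in electronic energy at ωB97M-V/def2-TZVP//B3LYP-D3(BJ)/def2-SVP in the gas phase. Beside it stands a barrier of 32.4 kcal/mol above the complex of the two partners, in electronic energy at B3LYP-D3(BJ)/def2-SVP in the gas phase. The blind forecast of 38.0 kcal/mol for the barrier in electronic energy above the complex of the two partners at B3LYP-D3(BJ)/def2-SVP in the gas phase came out 5.6 kcal/mol too high. The blind forecast that the transition state would be late does not hold: the four forming and breaking bonds have made 54% of their change in bond order at the transition state, on average: by that measure (under 40% early, over 60% late) it is central; where it lies on the way, in per cent of the stretch, is another measure.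

Do the bonds change together or one after the other? Along the path H3-N2 changes before H5-C6. Now the pair O3-H3 and H5-C6. The blind forecast that O3-H3 would change before H5-C6 along the path stays open: the calculation does not settle it. As for the shape of the path, the forecast that the path would run in one stage holds: along the path the bonds change in one stage.

Now look at H5-C6 and H3-N2. The point at 94% of the stretch of the path in which the bonds change has an electronic energy at B3LYP-D3(BJ)/def2-SVP in the gas phase of 16.9 kcal/mol above the complex of the two partners, with 1.13 Å for H5-C6 (bond order 0.84), 1.02 Å for H3-N2 (0.87), 1.87 Å for H5-C5 (0.08), 1.89 Å for O3-H3 (0.04). The point at 94% of that stretch is not the path's end: its energy stands 6.3 kcal/mol above the minimum at the product end of the path. The calculation gives a reaction energy that comes to 10.6 kcal/mol between the minima at the two ends of the path, in electronic energy at B3LYP-D3(BJ)/def2-SVP in the gas phase.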